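`O=[S@:9](c1ccccc1)[O:5][CH2:2][C:6](c1ccoc1)=[CH2:8]`

Notes to self on the bonds to make and break: C8-S9 is new and C2-O5 is gone, in `O=[S@:9](c1ccccc1)[O:5][CH2:2][C:6](c1ccoc1)=[CH2:8]>>O=[S:9](c1ccccc1)([CH2:8][C:6](c1ccoc1)=[CH2:2])=[O:5]`.

As drawn, from left to right, this step is a [2,3] rearrangement of an allyl sulfinate to an allyl sulfone.

The left side is a sulfinate ester. S9 carries a phenyl group, an unlabelled oxygen by a double bond and O5 by a single bond, and the sulfur is drawn with a defined configuration. O5 is joined to C2, a methylene carbon, and C2 is joined to C6. C6 is an alkene carbon bearing a furan ring, attached through a ring carbon that has no bond to the ring oxygen. The double bond of C6 runs to C8, a terminal methylene carbon.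

The right side is a sulfone, an isomer of the left side, and neither molecule has a formal charge. S9 is now bonded to the phenyl group, the unlabelled oxygen, O5 and C8, and no configuration is marked at the sulfur. C8-C6 drops to a single bond, which makes C8 a methylene carbon between S9 and C6. C6-C2 rises to a double bond, and C2 becomes the terminal methylene carbon of the alkene. O5-S9 rises to a double bond, so the sulfur has two doubly bonded oxygens as drawn. The reacting atoms S9, O5, C2, C6 and C8 form a ring of five atoms at the transition state.

By reaction energy is meant the difference between the reactant and the product, each at its lowest located minimum; the energies are electronic, in the gas phase; both levels are run on one set of geometries, from B3LYP-D3(BJ)/def2-SVP.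

At B3LYP-D3(BJ)/def2-SVP this step's reaction energy is 2.2 kcal/mol; at ωB97M-V/def2-TZVP it is -10.6 kcal/mol; that is a shift of -12.8 kcal/mol; the two levels give the reaction energy opposite signs.

In this class, with 98 steps counted, the same change of level shifts the reaction energy by -14.6 kcal/mol in the median, by -15.4 kcal/mol to -13.5 kcal/mol in eight of ten; this step, not one of those counted, lies over that span.

For a further step in this class, the class's rule gives that step's reaction energy at ωB97M-V/def2-TZVP as the one at B3LYP-D3(BJ)/def2-SVP less 14.6 kcal/mol, usually to within 1.1 kcal/mol, that span's farthest reach from its median; the margin is on the shift between the two levels alone, not on how accurate either level is.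

On this step: 2.2 kcal/mol less 14.6 kcal/mol gives -12.4 kcal/mol, against -10.6 kcal/mol at ωB97M-V/def2-TZVP, a gap of 1.8 kcal/mol, outside the margin; if the 14.6 kcal/mol is left out, the gap comes to 12.8 kcal/mol.

How often such an estimate holds was counted on some computed cases of the class; for further cases it may hold less often.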